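`C(C)CCCNC(=O)OCCC[C:3]#[CH:7].[N:2](C1CCCCC1)=[N+:8]=[N-:4]`

We have to make C7-N2 and C3-N4 in the reaction we draw as `C(C)CCCNC(=O)OCCC[C:3]#[CH:7].[N:2](C1CCCCC1)=[N+:8]=[N-:4]>>[n:8]1[n:2](C2CCCCC2)[cH:7][c:3](CCCOC(NCCCCC)=O)[n:4]1`. This is a cycloaddition of an azide to a terminal alkyne that gives the 1,4-triazole. Nothing on the board breaks outright, so let us look at what sits around the reacting atoms. C7 carries its hydrogen. C3 carries the three-carbon chain that runs on to the carbamate oxygen. On the azide, N2 carries the cyclohexyl ring, N8 is the middle nitrogen and N4 is the terminal one. The product holds a new five-membered ring, with the cyclohexyl ring on one of its nitrogens and the chain on one of its carbons.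

That gives us our questions. How close are C7 and N2 at the transition state, and how close are C3 and N4? How much bonding has each new contact gained there? What has become of C7-C3, N2-N8 and N8-N4 in the same structure? And which partner gives up charge? Behind both energies and geometries stands OrbMol v2, which is a neural network potential. The potential imitates ωB97M-V with def2-TZVPD. Energies and geometries both include a correction from a small network trained on similar steps at the potential's target DFT level.

Let us fix our terms: GFN2-xTB provided both the charges and the Wiberg bond orders. The saddle point shows lengths of 2.13 Å for C7-N2 and 2.17 Å for C3-N4. Those two contacts carry a bond order of 0.25 for C7-N2 and a bond order of 0.25 for C3-N4. Around them, the same structure has a bond order of 2.60 for C7-C3, a bond order of 1.48 for N2-N8 and a bond order of 2.07 for N8-N4.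

We turn to the charge. The substrate has given up electron density at the saddle point, and the cyclohexyl azide has taken up electron density at the transition state.

Now for the energy: how high is this saddle point, and where do the products lie? On the energies, barriers are counted from the separate molecules, in gas-phase electronic energy. The computation finds an activation barrier of 19.2 kcal/mol. Last on our board stands a -75.1 kcal/mol reaction energy between the isolated, relaxed molecules of the two sides. One starting conformer underlies the barrier.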